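How does the reaction `Clc1ccc([C:6]([CH:2]=[C:9]=[O:10])=[O:8])cc1.C[C:4]#[CH:7]>>C[c:4]1[c:9](=[O:10])[cH:2][c:6](-c2ccc(Cl)cc2)[o:8][cH:7]1` run from its two partners to the ring, and how high is its barrier?

C9 is the central carbon of the ketene: it carries O10 and is joined to C2. C2 bears one hydrogen and links C9 to C6. C6 is a carbonyl carbon that carries O8 and the chlorophenyl group. In the alkyne, C4 bears the methyl group and C7 bears a hydrogen. The step drawn here, read from left to right, is a [4+2] cycloaddition of an alpha-oxoketene with an alkyne to a 4H-pyran-4-one. Two bonds form, O8-C7 and C9-C4. The product `Cc1coc(-c2ccc(Cl)cc2)cc1=O` holds a six-membered ring. Throughout, the bond orders are of Wiberg's kind, in the IAO basis.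

The forecaster reasoned that C9 would be the most electrophilic site of the heterodiene O8, C6, C2, C9. It reasoned that the methyl group would polarise the alkyne only weakly. The forecaster expected a barrier raised by this weak nucleophile and by the distortion that the alkyne would need to reach both termini. It thought that C9-C4 would change before O8-C7, since the electrophilic C9 would drive that bond. The forecaster expected O8-C7 to begin closing only past the saddle. The forecaster judged that the transition state would be central. It concluded that such unequal bond formation would make the path run in two stages over one saddle.

What follows is electronic energy at B3LYP-D3(BJ)/def2-SVP in the gas phase wherever nothing else is named, with each barrier counted from the complex of the two partners. The pairs to watch on the climb are O8-C7 and C9-C4. At 25% of the stretch of the path in which the bonds change the electronic energy at B3LYP-D3(BJ)/def2-SVP in the gas phase is 20.4 kcal/mol above the complex of the two partners, with O8-C7 at 2.25 Å (bond order 0.13), C9-C4 at 2.21 Å (0.23). O8-C7 has already begun to close on the climb, so the guess that it would begin only past the saddle does not hold.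

Where does the transition state lie? The transition state lies at 34% of the stretch of the path in which the bonds change. On position, the blind forecast that the transition state would be central does not hold: the two forming bonds have made 25% of their change in bond order at the transition state, on average: by that measure (under 40% early, over 60% late) it is early; where it lies on the way, in per cent of the stretch, is another measure.

How high is the saddle? The calculation gives a barrier of 27.7 kcal/mol in electronic energy above the complex of the two partners at ωB97M-V/def2-TZVP//B3LYP-D3(BJ)/def2-SVP in the gas phase. Beside it stands a barrier of 21.3 kcal/mol in electronic energy above the complex of the two partners at B3LYP-D3(BJ)/def2-SVP in the gas phase. The blind forecast of 24.0 kcal/mol for the barrier in electronic energy above the complex of the two partners at B3LYP-D3(BJ)/def2-SVP in the gas phase came out 2.7 kcal/mol too high.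

Do C9-C4 and O8-C7 change together or one after the other? C9-C4 is half changed at 46% of the stretch of the path in which the bonds change, and O8-C7 is half changed at 59% of that stretch. The blind forecast that C9-C4 would change before O8-C7 along the path has the numbers leaning in its favour: they put C9-C4 ahead, though not by enough on every measure for a firm call. As for the shape of the path, the forecast that the path would run in two stages does not hold: the path has a single stage.

The same two bonds, O8-C7 and C9-C4, come up once more on the far side of the saddle. At 98% of the stretch of the path in which the bonds change the electronic energy at B3LYP-D3(BJ)/def2-SVP in the gas phase is 34.2 kcal/mol below the complex of the two partners, with O8-C7 at 1.48 Å (bond order 0.99), C9-C4 at 1.51 Å (1.00). The point at 98% of that stretch is not the path's end: its energy stands 23.3 kcal/mol above the minimum at the product end of the path. The step has a -57.5 kcal/mol reaction energy in electronic energy between the minima at the two ends of the path at B3LYP-D3(BJ)/def2-SVP in the gas phase.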